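Student: How close can somebody come to the boat transition state of this rearrangement from the drawn structures alone?

Let us begin with what the forecaster had in hand. It saw the reactant `CN(C)[C:5](=[CH2:2])[O:4][CH2:6]/[CH:1]=[CH:3]/[N+](=O)[O-]` and the product `CN(C)[C:5]([CH2:2][C@@H:3]([N+](=O)[O-])[CH:1]=[CH2:6])=[O:4]`, the list of bonds that change, the method and the medium, and the word boat for the shape of the ring. It saw no energy, no distance and no bond order from the calculation.

The drawing itself tells a good deal. The reacting atoms C2, C5, O4, C6, C1 and C3 are linked in a chain, with the dimethylamino group on C5 and the nitro group on C3. C2-C3 forms. O4-C6 breaks. C5-O4 rises to a double bond, which gives the amide carbonyl of the product. C2-C5 drops to a single bond. On the allyl side C6-C1 rises to a double bond and C1-C3 drops to a single bond. At the saddle point the six reacting atoms form a ring, in the boat shape.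

Now the reasoning of the forecast. The forecaster reasoned that the dimethylamino group would push electron density onto C2 and that the nitro group would pull density away from C3. Mistaking C3 for the nitroalkene's electrophilic carbon, which is in fact C1, it thought the step would have much of the character of a conjugate addition coupled with loss of the allylic oxygen. From this the forecaster expected the forming bond to be already fairly advanced at the saddle point. The breaking bond was expected to be stretched but not yet gone, since the forecaster thought the oxygen would be stabilised as the carbonyl appears. The forecaster judged both changes to be substantial, so it expected a central transition state. For the barrier the forecaster argued that the push and pull of the two groups should bring the climb below that of an unsubstituted case, and that the boat shape should add some energy back.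

With that on record, we can turn to the optimised structures, and geometry comes before energy. In the calculation, the path runs in one stage. Take the new carbon-carbon bond: the saddle point shows a C2-C3 distance of 2.40 Å at the transition state, against a C2-C3 distance of 1.53 Å at the product end of the path. The blind forecast of 2.15 Å for C2-C3 at the transition state was 0.25 Å too short. Next the carbon-oxygen bond that has to go. It starts from an O4-C6 distance of 1.41 Å at the reactant end of the path, and the saddle point has an O4-C6 distance of 1.84 Å at the transition state. On this second distance, the forecast of 2.05 Å for O4-C6 was 0.21 Å too long.

Distances are one way to look at a saddle point; bond orders are another, and they need a definition: charges are IAO charges and bond orders are Wiberg bond orders in the IAO basis, at B3LYP-D3(BJ)/def2-SVP. The optimised saddle point carries a C2-C3 bond order of 0.28 at the transition state and an O4-C6 bond order of 0.51. Set on the scale from reactant to product, C2-C3 has covered 29% of the way to its product bond order, and O4-C6 has covered 47% of the way to its product bond order. Averaged over the pair, the two forming and breaking bonds have made 38% of their change in bond order on average. The four bonds that only change their order can be read alongside: the ketene aminal side has a C5-O4 bond order of 1.26 and a C2-C5 bond order of 1.39, and the allyl side has a C6-C1 bond order of 1.32 and a C1-C3 bond order of 1.50. As a single measure over the ring, the calculation gives a synchronicity of 0.75 at the transition state. Where does that place the saddle point along the path? The blind forecast that the transition state would be central does not hold: the transition state is early.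

Only the energies remain, and they need their convention stated once: barriers are counted from the reactant at its lowest located minimum; unless something else is named they are given in free energy (low modes after Grimme, 1 M), in the gas phase, at ωB97M-V/def2-TZVP//B3LYP-D3(BJ)/def2-SVP. The step as a whole comes with a reaction energy of -34.7 kcal/mol in free energy (low modes after Grimme, 1 M) between the separate, relaxed molecules of the two sides at ωB97M-V/def2-TZVP//B3LYP-D3(BJ)/def2-SVP in the gas phase. The climb to the boat saddle point comes out as a 27.1 kcal/mol barrier in free energy (low modes after Grimme, 1 M) above the reactant at its lowest located minimum at ωB97M-V/def2-TZVP//B3LYP-D3(BJ)/def2-SVP in the gas phase. For this last item, the blind forecast of 27.0 kcal/mol for the barrier in free energy (low modes after Grimme, 1 M) above the reactant at its lowest located minimum at ωB97M-V/def2-TZVP//B3LYP-D3(BJ)/def2-SVP in the gas phase was 0.1 kcal/mol too low, which counts as a hit.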